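`COC[C@:5]12[CH:3]=[CH:2][C@H:6]([CH2:8][CH2:4]1)[C:11](C#N)=[C:10]2C#N`

The bonds to look at are C5-C4 and C6-C8, in this reaction: `COC[C@:5]12[CH:3]=[CH:2][C@H:6]([CH2:8][CH2:4]1)[C:11](C#N)=[C:10]2C#N>>COC[c:5]1[cH:3][cH:2][cH:6][c:11](C#N)[c:10]1C#N.[CH2:8]=[CH2:4]`. As drawn, from left to right, this step is a retro-Diels-Alder loss of an alkene from a bicyclooctadiene to an arene.

The starting material, `COC[C@:5]12[CH:3]=[CH:2][C@H:6]([CH2:8][CH2:4]1)[C:11](C#N)=[C:10]2C#N`, is a bicyclooctadiene with two bridgehead carbons, C5 and C6. Three bridges run between them: C3 and C2 joined by a double bond, C10 and C11 joined by a double bond, and the two-carbon link C8-C4. Two molecules stand on the product side. One is `COCc1cccc(C#N)c1C#N`, a benzene ring with cyano groups on two neighbouring carbons and a methoxymethyl group on the carbon beside them. The other is ethene, `[CH2:8]=[CH2:4]`, built from C8 and C4 with their hydrogens.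

C5-C4 and C6-C8 break. No pair of atoms is bonded on the product side that was unbonded in the starting material. C8-C4 rises to a double bond. The six carbons C5, C3, C2, C6, C11 and C10 make up the benzene ring of the product. In that ring, C5-C3, C5-C10, C2-C6 and C6-C11 gain double-bond character. C3-C2 and C11-C10 are drawn as double bonds on the left and as ring bonds of the arene on the right.

C5 carries the methoxymethyl group, while C6 carries one hydrogen. C10, bonded to C5, and C11, bonded to C6, each carry a cyano group. C3 and C2 have one hydrogen each, and C4 and C8 have two each.

Both levels are run on one set of geometries, from B3LYP-D3(BJ)/def2-SVP; a reaction energy is the difference between the separate, relaxed molecules of the two sides; the energies are electronic, in the gas phase. This step's reaction energy is 2.3 kcal/mol at M06-2X/def2-TZVP and 5.6 kcal/mol at ωB97M-V/def2-TZVP; the shift is +3.3 kcal/mol. Over 149 counted steps of this class, the median shift is +3.3 kcal/mol, with eight of ten between +2.9 kcal/mol and +3.8 kcal/mol; this step is among those counted and lies inside that span. On a further step of the class, the class's rule gives that step's reaction energy at ωB97M-V/def2-TZVP as the one at M06-2X/def2-TZVP plus 3.3 kcal/mol; 0.5 kcal/mol is the margin, that span's farthest reach from its median; what the margin covers is the shift's spread among the counted steps, not the error of either level. Worked on this step, 2.3 kcal/mol plus 3.3 kcal/mol makes 5.6 kcal/mol: the value at ωB97M-V/def2-TZVP, to the tenth.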